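Notes to self, the bonds to break and remake, by label, in `C[c:7]1[n:6][n:2](-c2cc(F)cc(F)c2)[c:5](=O)[o:9]1>>C[C:7]#[N+:6][N-:2]c1cc(F)cc(F)c1.O=[C:5]=[O:9]`: C7-O9 and N2-C5 break, C7-N6 rises to a triple bond, C5-O9 rises to a double bond. As drawn, from left to right, this step is a loss of carbon dioxide from a 1,3,4-oxadiazol-2(3H)-one to a nitrile imine.

Now the atoms, one at a time. The reactant `C[c:7]1[n:6][n:2](-c2cc(F)cc(F)c2)[c:5](=O)[o:9]1` is a five-membered ring, read round as C7, N6, N2, C5, O9 and back to C7. C7 carries a methyl group and is bonded to N6 and O9 in the ring. N2 carries the aryl group, a phenyl ring with a fluorine at each of its two meta positions, and stands between N6 and C5. C5 is the carbonyl carbon: it bears an exocyclic oxygen and is bonded to N2 and O9. O9 is the ring oxygen and joins C5 to C7. N6 has no group of its own. The reactant is drawn with no formal charges.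

Cutting C7-O9 and N2-C5 takes the ring apart into two fragments. One fragment is the chain of C7, N6 and N2, and this is the nitrile imine `C[C:7]#[N+:6][N-:2]c1cc(F)cc(F)c1`. The methyl group stays on C7 and the aryl group stays on N2. C7-N6 is drawn there as a triple bond, N6 carries the positive formal charge and N2 the negative one, and N6-N2 is drawn as a single bond between those two charged neighbours. The other fragment is carbon dioxide `O=[C:5]=[O:9]`, with C5 double-bonded to O9 and to the former carbonyl oxygen.

Counting neighbours helps me keep this straight. C7 goes from three neighbours to two, with the methyl carbon and N6 remaining. C5 goes from three to two, and N2 goes from three to two, keeping N6 and the aryl carbon. O9 goes from two neighbours to one, and N6 keeps its two. Every bond that changes joins atoms already bonded in the ring, and one molecule becomes two.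

A bond's progress is the share made of its change in Wiberg bond order from end to end of the path; the energies, electronic, in the gas phase, at B3LYP-D3(BJ)/def2-SVP, count from the minimum at the reactant end of the path. This step's barrier is 53.6 kcal/mol and its reaction energy +37.1 kcal/mol. The saddle point in numbers: C7-O9 2.27 Å (bond order 0.16) and N2-C5 1.78 Å (bond order 0.52). At the saddle point the two breaking bonds have come 70% of their way on the mean; its class, 44 steps computed alike, has a median of 70%, with eight of ten from 68% to 70%: this step lies at the upper edge of that span, within a point of its end. Cut in two at their median reaction energy, +37.1 kcal/mol, these steps stand so: the less uphill half has its saddle points at a median of 70%, the other half at 70%: within a point of each other: in this class the two halves do not part; this step is of the less uphill half. Beside two other classes computed alike, from the most downhill on, each with its median reaction energy and the median of how far the bonds have come at its saddle points: 78 steps of the kind a Diels-Alder reaction with an alkyne as the dienophile: -54.9 kcal/mol, 29%; 75 steps of the kind a transfer of two hydrogens from formic acid to an imine, drawn as one step: -19.4 kcal/mol, 50%; this step's own class, 44 steps: +37.1 kcal/mol, 70%. Of every 100 steps of this step's class 98 have the bond in C7-O9's place further along at the saddle point, 0 the one in N2-C5's place, and in 2 the two are level or no call can be made; in this step C7-O9 is the further along. Eight of ten or more of the steps of this step's class keep within 2 points of its median; allow for as much on a next step of the class.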